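The ring of atoms in which the bonds change has six members at the saddle point, and I read them off the reaction as drawn: `C[C:2]([CH:1]=[CH2:5])=[CH2:7].C/[N:3]=[CH:6]/C1OCCO1>>C[C:2]1=[CH:1][CH2:5][N:3](C)[C@H:6](C2OCCO2)[CH2:7]1`. Going round it, C5 and C7 are the two methylene ends of the diene, C2 carries a methyl group and C1 carries one hydrogen. In the partner, N3 carries a methyl group, C6 carries a five-membered ring with two oxygens, and the two atoms are joined by a double bond. As drawn, from left to right, this step is a hetero-Diels-Alder reaction of a diene with a heterodienophile. On the drawing, two bonds form: C7-C6 and C5-N3. C2-C1 rises to a double bond, while C7-C2, C1-C5 and C6-N3 each drop to a single bond. The product is a six-membered ring holding the nitrogen, with its double bond between C2 and C1.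

The saddle point, which is exo, and the minima on both sides were optimised at B3LYP-D3(BJ)/def2-SVP. Every other level here is a single point on those structures. When I see one barrier quoted for this pair, how much of that number belongs to the level? Which way does each level move it from the figure of the geometry's own level, and by how much?

The setting, unless another is named: electronic energy, B3LYP-D3(BJ)/def2-SVP, the gas phase, with a barrier measured from the separated molecules.

Take the dispersion term on its own: at B3LYP-D3(BJ)/def2-SVP, in electronic energy, the D3(BJ) dispersion term lowers the barrier, counted from the separated molecules, by 12.2 kcal/mol. Turning to a second method on the same basis set, with B3LYP-D3(BJ)/def2-SVP as the reference, PBE0-D3(BJ)/def2-SVP//B3LYP-D3(BJ)/def2-SVP gives a barrier, counted from the separated molecules, that is 1.7 kcal/mol lower, in electronic energy in the gas phase. A third method on that basis set comes next: with B3LYP-D3(BJ)/def2-SVP as the reference, ωB97X-D/def2-SVP//B3LYP-D3(BJ)/def2-SVP gives a barrier, counted from the separated molecules, that is 3.8 kcal/mol higher, in electronic energy in the gas phase. Now the same method on the next basis set: with B3LYP-D3(BJ)/def2-SVP as the reference, ωB97X-D/def2-TZVP//B3LYP-D3(BJ)/def2-SVP gives a barrier, counted from the separated molecules, that is 9.6 kcal/mol higher, in electronic energy in the gas phase. A fourth method on that basis set closes the series: with B3LYP-D3(BJ)/def2-SVP as the reference, M06-2X/def2-TZVP//B3LYP-D3(BJ)/def2-SVP gives a barrier, counted from the separated molecules, that is 7.2 kcal/mol higher, in electronic energy in the gas phase.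

Now the barriers themselves, in the same order. The calculation starts from a barrier that comes to 14.0 kcal/mol above the separated molecules, in electronic energy at B3LYP-D3(BJ)/def2-SVP in the gas phase. Stripped of the dispersion term, the same pair has a barrier that comes to 26.2 kcal/mol above the separated molecules, in electronic energy at B3LYP/def2-SVP//B3LYP-D3(BJ)/def2-SVP in the gas phase. The second method shows a barrier that comes to 12.3 kcal/mol above the separated molecules, in electronic energy at PBE0-D3(BJ)/def2-SVP//B3LYP-D3(BJ)/def2-SVP in the gas phase. With the third method there is a barrier that comes to 17.8 kcal/mol above the separated molecules, in electronic energy at ωB97X-D/def2-SVP//B3LYP-D3(BJ)/def2-SVP in the gas phase. Its partner on the next basis set shows a barrier that comes to 23.6 kcal/mol above the separated molecules, in electronic energy at ωB97X-D/def2-TZVP//B3LYP-D3(BJ)/def2-SVP in the gas phase. The fourth method ends the series with a barrier that comes to 21.2 kcal/mol above the separated molecules, in electronic energy at M06-2X/def2-TZVP//B3LYP-D3(BJ)/def2-SVP in the gas phase.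

What about the two ends of the step, product against starting materials? The geometry's own level has a reaction energy of -37.2 kcal/mol between the separate, relaxed molecules of the two sides, in electronic energy at B3LYP-D3(BJ)/def2-SVP in the gas phase. Stripped of the dispersion term, the figure is a reaction energy of -27.8 kcal/mol between the separate, relaxed molecules of the two sides, in electronic energy at B3LYP/def2-SVP//B3LYP-D3(BJ)/def2-SVP in the gas phase. The second method shows a reaction energy of -47.2 kcal/mol between the separate, relaxed molecules of the two sides, in electronic energy at PBE0-D3(BJ)/def2-SVP//B3LYP-D3(BJ)/def2-SVP in the gas phase. With the third method there is a reaction energy of -44.7 kcal/mol between the separate, relaxed molecules of the two sides, in electronic energy at ωB97X-D/def2-SVP//B3LYP-D3(BJ)/def2-SVP in the gas phase. On the next basis set, that method has a reaction energy of -35.0 kcal/mol between the separate, relaxed molecules of the two sides, in electronic energy at ωB97X-D/def2-TZVP//B3LYP-D3(BJ)/def2-SVP in the gas phase. The fourth method ends with a reaction energy of -34.7 kcal/mol between the separate, relaxed molecules of the two sides, in electronic energy at M06-2X/def2-TZVP//B3LYP-D3(BJ)/def2-SVP in the gas phase.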